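`CC(=O)O/[CH:9]=[CH:7]\[CH:2]=[CH2:4].FC(F)[CH:6]=[O:8]`

Student: what does replacing the methoxy group on C9 with an acetoxy group do to this ring closure?

Tutor: Let us begin with the drawings and take them slowly. The acetoxy member is `CC(=O)O/[CH:9]=[CH:7]\[CH:2]=[CH2:4].FC(F)[CH:6]=[O:8]>>CC(=O)O[C@H:9]1[CH:7]=[CH:2][CH2:4][C@@H:6](C(F)F)[O:8]1`, and the methoxy member is `CO/[CH:9]=[CH:7]\[CH:2]=[CH2:4].FC(F)[CH:6]=[O:8]>>CO[C@@H:9]1[CH:7]=[CH:2][CH2:4][C@H:6](C(F)F)[O:8]1`. The varied group stands on C9, an atom that gains a bond, and its oxygen is joined straight to that carbon. Its neighbour C7 carries only hydrogen. C4, at the other end of the diene, is a methylene end, and C6, the aldehyde carbon, carries the difluoromethyl group. C4-C6 and C9-O8 form; C2-C7 rises to a double bond; C4-C2, C7-C9 and C6-O8 each drop to a single bond. The product holds a six-membered ring.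

Here is what one would expect from these structures, as a blind forecaster argued it. The forecaster reasoned that positive charge would build at C9. It reasoned that the methoxy oxygen would feed a lone pair into the diene and steady that charge directly. The forecaster judged that the acetoxy oxygen would be a weaker donor because its lone pair should already be delocalized into the ester carbonyl. The forecaster concluded that the methoxy member should have the lower barrier, and it guessed a size for the gap.

Here the level is ωB97M-V/def2-TZVP//B3LYP-D3(BJ)/def2-SVP in the gas phase, energies are told in electronic energy and a barrier is measured from the separated molecules, save where something else is named. The blind forecast that the methoxy member would have the lower barrier holds: the barrier in electronic energy above the separated molecules at ωB97M-V/def2-TZVP//B3LYP-D3(BJ)/def2-SVP in the gas phase for the methoxy member, 15.2 kcal/mol, is lower than that for the acetoxy member, 18.7 kcal/mol. As for the size of the gap, the blind forecast of 3.0 kcal/mol for the gap by which the methoxy member would lie below the other, both barriers taken in electronic energy above the separated molecules at ωB97M-V/def2-TZVP//B3LYP-D3(BJ)/def2-SVP in the gas phase, came out 0.5 kcal/mol too small, which counts as a hit. Going from the methoxy member to the acetoxy member, the barrier in electronic energy above the separated molecules at ωB97M-V/def2-TZVP//B3LYP-D3(BJ)/def2-SVP in the gas phase of the acetoxy member lies 3.5 kcal/mol above that of the methoxy member.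

Take the transition states next. The varied group stands on C9. The bond to ask about now is C9-O8. C9-O8 at the transition state of the acetoxy member, 2.11 Å, is shorter than that bond at the transition state of the methoxy member, 2.15 Å. Then comes the question of how far each bond has come. The bond orders are of Wiberg's kind, in the IAO basis, at B3LYP-D3(BJ)/def2-SVP. The two members are about the same in the C4-C6 distance, the share of its change in bond order that C4-C6 has made and the share of its change in bond order that C9-O8 has made, all at the transition state. Within each member, the two forming bonds can be set against each other: C4-C6 is further along than C9-O8 at the transition state of the methoxy member, and C4-C6 is further along than C9-O8 at the transition state of the acetoxy member. The transition state is early in both members.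

Now look at where the step ends, at the six-membered ring: the reaction energy in electronic energy between the separate, relaxed molecules of the two sides at ωB97M-V/def2-TZVP//B3LYP-D3(BJ)/def2-SVP in the gas phase for the methoxy member, -39.4 kcal/mol, is lower than that for the acetoxy member, -35.4 kcal/mol. One last look, at the level that supplied the geometries: the barrier in electronic energy above the separated molecules at B3LYP-D3(BJ)/def2-SVP in the gas phase for the methoxy member, 8.9 kcal/mol, is lower than that for the acetoxy member, 11.2 kcal/mol.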